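`C=[C:5]1O[C:9](O)=[C:7](N)[N:1]1N`

The bonds of this step change in a ring of four atoms at the saddle point, C5, N1, C7 and C9, in the reaction `C=[C:5]1O[C:9](O)=[C:7](N)[N:1]1N>>C=[C:5]1O[C@@:9]1(O)/[C:7](N)=[N:1]/N`. In this step a carbon-carbon bond forms, a carbon-nitrogen bond breaks, a carbon-nitrogen single bond becomes a double bond and a carbon-carbon double bond becomes a single bond; the steps of its class, steps that start from one molecule, taken from two public data sets and computed anew, all share this pattern of bonds between the same elements. Membership goes by the changing bonds and by which of them share an atom, not by what else the molecule bears; the largest member has 10 non-hydrogen atoms.

What is the reactant? It is a neutral molecule built on a five-membered ring of C5, the ring oxygen, C9, C7 and N1. C9 and C7 share the double bond of the ring. C5 bears an exocyclic methylene group and is joined to the ring oxygen and to N1. C9 bears a hydroxyl group and the ring oxygen, C7 bears an amino group, and N1 bears a second amino group through a nitrogen-nitrogen bond.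

Which labelled bonds change? C9-C5 forms between the two ring carbons that flank the ring oxygen. N1-C5 breaks, and the five-membered ring opens there. N1-C7 rises to a double bond. C9-C7 drops to a single bond.

What is new in the product? It has a three-membered ring of C5, C9 and the oxygen. C5 now bears C9 where it bore N1. C9 has four single bonds, to C5, the oxygen, the hydroxyl group and C7, and is drawn as a stereocentre. N1 is doubly bonded to C7 and belongs to no ring.

The two barriers told here count from the minimum at the reactant end of the path; in this class one molecule passes through the saddle point; all at B3LYP-D3(BJ)/def2-SVP, geometries and harmonic frequencies too, as an ideal gas at 298.15 K and 1 atm. The Gibbs free energy of activation is the electronic barrier plus the changes in zero-point energy and thermal enthalpy, plus the entropy term, which is minus the temperature times the change in entropy. In electronic energy the barrier is 65.8 kcal/mol, in free energy 63.6 kcal/mol: this step's correction comes to -2.2 kcal/mol. Among 194 steps of this class the correction runs from -3.4 kcal/mol to -0.6 kcal/mol in four cases of five, with -1.7 kcal/mol as its median; the step told here lies inside that range. On a further step of the class take 1.7 kcal/mol off the electronic barrier and keep a margin of 1.7 kcal/mol: that held in at least four of five counted steps. On this step the rule predicts 64.1 kcal/mol, the calculation finds 63.6 kcal/mol, 0.5 kcal/mol away, inside the margin.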